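`[CH2:7]=[O+:9][O-:6].C[C:2](c1ccccc1)=[CH2:4]`

C7-C4 and O6-C2 are the two bonds to make, while C7-O9 and C4-C2 each drops to a single bond, as drawn in `[CH2:7]=[O+:9][O-:6].C[C:2](c1ccccc1)=[CH2:4]>>C[C@:2]1(c2ccccc2)[O:6][O:9][CH2:7][CH2:4]1`. As drawn, from left to right, this step is a 1,3-dipolar cycloaddition of a carbonyl oxide to an alkene. The carbonyl oxide `[CH2:7]=[O+:9][O-:6]` is a chain of three heavy atoms: a methylene carbon, C7, double-bonded to O9, and O9 singly bonded to O6. O9 carries the formal plus charge and O6 the formal minus charge. The alkene `C[C:2](c1ccccc1)=[CH2:4]` has its double bond between C2 and C4. C4 is a methylene end with two hydrogens, and C2 carries a methyl group and a phenyl ring. The product `C[C@:2]1(c2ccccc2)[O:6][O:9][CH2:7][CH2:4]1` is one neutral molecule with a saturated five-membered ring, in which C2 is bonded to O6, O6 to O9, O9 to C7, C7 to C4 and C4 back to C2. The oxygen end of the carbonyl oxide sits on the alkene carbon with the methyl group and the phenyl ring, and its carbon end sits on the methylene end of the alkene. C2 has four different groups on it in the product: the methyl group, the phenyl ring, O6 and C4. The drawing gives that centre one fixed hand. Each reaction energy is taken between the separate, relaxed molecules of the two sides; all energies are electronic energies in the gas phase; the two levels differ in how the energy is computed, not in the structures: the geometries are those of B3LYP-D3(BJ)/def2-SVP. This step's reaction energy is -67.8 kcal/mol at B3LYP-D3(BJ)/def2-SVP and -72.2 kcal/mol at ωB97M-V/def2-TZVP: the reaction energy shifts by -4.4 kcal/mol. Within the class, over 241 counted steps, the median shift is -4.2 kcal/mol, with eight of ten between -5.1 kcal/mol and -3.0 kcal/mol; this step, one of those counted, lies inside that span. On a further step of the class, its reaction energy at B3LYP-D3(BJ)/def2-SVP less 4.2 kcal/mol stands for the one at ωB97M-V/def2-TZVP, usually to within 1.2 kcal/mol, as far as that span reaches from the median; it is the shift's spread that the margin measures: how near either level comes to the true value is another matter. For this step the rule yields -67.8 kcal/mol less 4.2 kcal/mol, that is -72.0 kcal/mol; the value computed at ωB97M-V/def2-TZVP is -72.2 kcal/mol; the two values lie 0.2 kcal/mol apart, inside the margin.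

How often such an estimate holds was counted on some computed cases of the class; for further cases it may hold less often.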